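Let us start with what you can read off the drawing of `[H]/[N:6]=[C:5](C)/[N:7]=[C:9](/NN)[CH3:4]`. C4 is a methyl carbon, and H4 is one of its hydrogens. C4 sits on C9, which also carries a hydrazino group and is doubly bonded to N7. N7 is singly bonded to C5, and C5 bears a methyl group and the imine nitrogen N6, which has one hydrogen of its own. The product is `C/[C:5]([NH2:6])=[N:7]/[C:9](NN)=[CH2:4]`.

Which bonds must change? C4-H4 breaks. N6-H4 forms. In the skeleton, C9-C4 rises to a double bond and C9-N7 drops to a single bond. Likewise C5-N7 rises to a double bond and C5-N6 drops to a single bond. Count the reacting atoms, H4, C4, C9, N7, C5 and N6, and you have a ring of six atoms at the transition state.

What would someone say who saw only these structures? The forecaster reasoned that a ring of this size would let the hydrogen pass in a single passage through one saddle, with no intermediate expected. It thought that breaking a bond from a methyl carbon to hydrogen should still be costly, and it expected the product to be somewhat less stable than the reactant. The forecaster argued that the bond from carbon to hydrogen should be stretched well before the bond from nitrogen to hydrogen had shortened. The forecaster concluded that the saddle would come late, with a skeleton that should look like the product.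

Now walk along the path. Two conventions come first: energies are given in electronic energy at B3LYP-D3(BJ)/def2-SVP in the gas phase, unless something else is named, and a barrier is counted from the minimum at the reactant end of the path. Also, bond orders are Wiberg bond orders in the IAO basis and charges are IAO charges.

Where does H4 stand on the reactant side of the summit? Look at its two distances, to the carbon it leaves and to the nitrogen it is headed for: 26% into the stretch of the path in which the bonds change, the electronic energy at B3LYP-D3(BJ)/def2-SVP in the gas phase stands at 11.7 kcal/mol above the minimum at the reactant end of the path; N6-H4 is 1.69 Å long (bond order 0.12), C4-H4 is 1.12 Å long (0.79).

How high is the summit? The calculation gives a barrier of 23.3 kcal/mol in electronic energy above the minimum at the reactant end of the path at B3LYP-D3(BJ)/def2-SVP in the gas phase. On the same geometries, the calculation gives a barrier of 27.2 kcal/mol in electronic energy above the minimum at the reactant end of the path at ωB97M-V/def2-TZVP//B3LYP-D3(BJ)/def2-SVP in the gas phase. On the height, the blind forecast of 33.0 kcal/mol for the barrier in electronic energy above the minimum at the reactant end of the path at B3LYP-D3(BJ)/def2-SVP in the gas phase came out 9.7 kcal/mol too high.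

Where on the path does that summit lie? On the position, the blind forecast that the transition state would be late does not hold: judged by how far the bond changes have come, the transition state is central.

Which of the two bonds to H4 goes ahead of the other? On the sequence, the forecast that C4-H4 would change before N6-H4 along the path stays open: the calculation does not settle it.

Does the path pause anywhere between the two ends? On the shape of the path, the forecast that the path would run in one stage holds: along the path the bonds change in one stage.

Finally, go to the product end and look at the same two distances once again, together with the energy there: 97% into the stretch of the path in which the bonds change, the electronic energy at B3LYP-D3(BJ)/def2-SVP in the gas phase stands at 12.9 kcal/mol above the minimum at the reactant end of the path; N6-H4 is 1.02 Å long (bond order 0.82), C4-H4 is 1.96 Å long (0.07).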